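Take `CCC/[N:5]=[CH:8]/[CH:1]=[CH:4]\[O:6][SiH:7](C)C>>CCC[N:5](/[CH:8]=[CH:1]\[CH:4]=[O:6])[SiH:7](C)C`: N5-Si7 has to form and O6-Si7 has to break. As drawn, from left to right, this step is a 1,5-shift of a silyl group from oxygen to nitrogen. What is the reactant, then? It is an open chain with a propyl group on N5. N5 is doubly bonded to C8, C8 is singly bonded to C1, C1 is doubly bonded to C4, and C4 carries O6, which carries the silyl group. What sits at the reacting atoms? Si7 bears one hydrogen and two methyl groups, and each of C8, C1 and C4 bears one hydrogen. Which other bonds change in the drawing, do you think? You can read them off: N5-C8 drops to a single bond, C1-C4 drops to a single bond, C8-C1 rises to a double bond, and C4-O6 rises to a double bond. And what is new in the product? N5 now bears the silyl group beside its propyl group and C8, and O6 is the oxygen of an aldehyde at C4. Counted from the reactant at its lowest located minimum: electronic energies, gas phase, geometries from B3LYP-D3(BJ)/def2-SVP throughout. 4.5 kcal/mol at M06-2X/def2-TZVP, 3.4 kcal/mol at ωB97M-V/def2-TZVP: this step's barrier moves by -1.1 kcal/mol between the two. Among the 64 steps of its class computed alike the median move is -1.2 kcal/mol; between -1.8 kcal/mol and -0.7 kcal/mol lie eight of ten: this step lies inside that span. In eight of ten or more of these steps the class's median, added to the barrier at M06-2X/def2-TZVP, gave the barrier at ωB97M-V/def2-TZVP to within 0.6 kcal/mol: on a next step of the class computed alike allow for that much. This step's own two misses: 1.1 kcal/mol with nothing added, 0.1 kcal/mol with the median added (3.3 kcal/mol against 3.4 kcal/mol); the second is within the allowance. This step belongs to the 64 steps counted.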